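`Cl[C:8]1=[CH:3][CH:4]=[CH:7]C1.O=C[CH:6]=[CH2:2]`

The bonds of this cycloaddition change within a ring of six atoms: C8, C3, C4 and C7 of the chlorinated cyclopentadiene `ClC1=CC=CC1`, and C6 and C2 of the enal `C=CC=O`. The labelled reaction is `Cl[C:8]1=[CH:3][CH:4]=[CH:7]C1.O=C[CH:6]=[CH2:2]>>O=C[C@@H:6]1[C@:8]2(Cl)C[C@@H:7]([CH:4]=[CH:3]2)[CH2:2]1`. C8-C6 forms and C7-C2 forms. C8-C3, C4-C7 and C6-C2 each drop to a single bond, while C3-C4 rises to a double bond. C8 carries the chlorine and C6 carries the aldehyde group, so in the bicyclic product `O=C[C@H]1C[C@@H]2C=C[C@@]1(Cl)C2` these two substituted carbons are neighbours. The saddle point considered is the exo one, with the enal s-cis.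

How high is the barrier of this step? The question has several parts. From which starting point is the climb counted? How does the value depend on the level applied to one fixed set of geometries? What does a continuum solvent do to it?

A convention comes before any value: what follows is electronic energy at ωB97M-V/def2-TZVP on geometries from B3LYP-D3(BJ)/def2-SVP in the gas phase wherever nothing else is named, with each barrier counted from the separated molecules. Under that convention the saddle point corresponds to a barrier of 13.8 kcal/mol in electronic energy above the separated molecules at ωB97M-V/def2-TZVP//B3LYP-D3(BJ)/def2-SVP in the gas phase.

The two partners also form a complex on the way to the saddle point, and this complex is a second legitimate zero. Counting from it, the calculation gives a barrier of 17.0 kcal/mol in electronic energy above the complex of the two partners at ωB97M-V/def2-TZVP//B3LYP-D3(BJ)/def2-SVP in the gas phase. At the level of the geometries themselves, counted from the complex of the two partners the barrier in electronic energy at B3LYP-D3(BJ)/def2-SVP in the gas phase is 5.9 kcal/mol higher than counted from the separated molecules. Keep basis-set superposition in mind: with a double-zeta basis, partners that sit close use each other's basis functions, so the complex and the saddle point both come out a few kcal/mol too low relative to the separated molecules.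

The next variable is the level of theory, with the structures left untouched. Set side by side, on the geometries optimised at B3LYP-D3(BJ)/def2-SVP, the saddle point's and those of the minima on both sides, the barrier in electronic energy above the separated molecules in the gas phase comes to 6.4 kcal/mol at B3LYP-D3(BJ)/def2-SVP, 16.1 kcal/mol at B3LYP/6-31G(d), 11.2 kcal/mol at B3LYP-D3(BJ)/def2-TZVP, 13.4 kcal/mol at ωB97X-D/6-311+G(d,p) and 13.8 kcal/mol at ωB97M-V/def2-TZVP. Each entry can also be stated as a displacement from the geometry's own level. For the enlarged basis, in electronic energy in the gas phase, the change from B3LYP-D3(BJ)/def2-SVP to B3LYP-D3(BJ)/def2-TZVP//B3LYP-D3(BJ)/def2-SVP raises the barrier, counted from the separated molecules, by 4.7 kcal/mol. For the functional without its pairwise correction, in electronic energy in the gas phase, the change from B3LYP-D3(BJ)/def2-SVP to B3LYP/6-31G(d)//B3LYP-D3(BJ)/def2-SVP raises the barrier, counted from the separated molecules, by 9.7 kcal/mol. For the range-separated alternative, in electronic energy in the gas phase, the change from B3LYP-D3(BJ)/def2-SVP to ωB97X-D/6-311+G(d,p)//B3LYP-D3(BJ)/def2-SVP raises the barrier, counted from the separated molecules, by 7.0 kcal/mol.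

The medium comes last, with four continuum descriptions available. For the first acetonitrile model, going from the gas phase to a conductor-like polarizable continuum model of acetonitrile at B3LYP-D3(BJ)/def2-SVP, in electronic energy, moves the barrier, counted from the separated molecules, by 0.8 kcal/mol, which counts as about the same. With the second description of that solvent, going from the gas phase to the SMD (solvation model based on density) continuum model of acetonitrile at B3LYP-D3(BJ)/def2-SVP, in electronic energy, raises the barrier, counted from the separated molecules, by 1.1 kcal/mol. Turning to toluene, going from the gas phase to a conductor-like polarizable continuum model of toluene at B3LYP-D3(BJ)/def2-SVP, in electronic energy, moves the barrier, counted from the separated molecules, by 0.5 kcal/mol, which counts as about the same. Finally, going from the gas phase to the SMD (solvation model based on density) continuum model of toluene at B3LYP-D3(BJ)/def2-SVP, in electronic energy, raises the barrier, counted from the separated molecules, by 1.1 kcal/mol.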